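In `[NH:9]=[NH+:1][NH-:8].CO[CH:4]=[CH2:7]>>CO[C@H:4]1[NH:8][NH:1][NH:9][CH2:7]1`, the bonds to be made are N9-C7 and N8-C4, and the double bonds N9-N1 and C7-C4 each drop to a single bond. The step drawn here, read from left to right, is a 1,3-dipolar cycloaddition of an azimine to an alkene. The azimine `[NH:9]=[NH+:1][NH-:8]` is an open chain of three nitrogens, each bearing one hydrogen: N9 stands at one end, N1 in the middle with a formal positive charge, and N8 at the other end with a formal negative charge. The second molecule, `CO[CH:4]=[CH2:7]`, is methyl vinyl ether, in which C4 bears the methoxy group and one hydrogen and C7 is a methylene end. The product `CO[C@H:4]1[NH:8][NH:1][NH:9][CH2:7]1` is a saturated five-membered ring, a triazolidine, whose ring atoms run C4, N8, N1, N9, C7, with the methoxy group on C4. Its three nitrogens each carry one hydrogen and no formal charge. C4 is a stereocentre as drawn. All energies are electronic energies in the gas phase; by reaction energy is meant the difference between the separate, relaxed molecules of the two sides; the two levels differ in how the energy is computed, not in the structures: the geometries are those of B3LYP-D3(BJ)/def2-SVP. The reaction energy of this step is -37.6 kcal/mol at M06-2X/def2-TZVP, -38.4 kcal/mol at ωB97M-V/def2-TZVP: a shift of -0.8 kcal/mol. For this class (232 counted steps), the median shift is -2.1 kcal/mol and eight of ten fall between -2.6 kcal/mol and -1.2 kcal/mol; this step, one of those counted, lies over that span. Given a further step of the class, its reaction energy at M06-2X/def2-TZVP less 2.1 kcal/mol stands for the one at ωB97M-V/def2-TZVP, allowing 0.9 kcal/mol, as far as that span reaches from the median; the margin tells how well the one level can stand in for the other in this class, not how accurate either is. Applied to this step, the rule turns -37.6 kcal/mol into -39.7 kcal/mol (less 2.1 kcal/mol); at ωB97M-V/def2-TZVP the calculation gives -38.4 kcal/mol; the two values lie 1.3 kcal/mol apart, outside the margin.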